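One bond has to be made and one broken in `O(c1c(c(OC)cc(/C=C\c2ccc(C#N)[c:9]([O-:4])c2)c1)OC)C.C[CH2:1][Br:3]>>C(c1[c:9]([O:4][CH2:1]C)cc(/C=C\c2cc(c(OC)c(c2)OC)OC)cc1)#N.[Br-:3]`: O4-C1 forms and C1-Br3 breaks. As drawn, the step is a halide displacement at carbon by an aryloxide. On the left, O4 is bonded to the ring carbon C9 and carries the formal negative charge, while C1 is the methylene carbon of the bromoethane and holds Br3. On the right, O4 is bonded to both C9 and C1, and Br3 stands alone as bromide. That much can be read off the drawing, and it says nothing about energy. What has to be known next? How high is the saddle point between these two sides, in which kind of energy, and measured from what? Each of those answers changes what a quoted barrier means. The convention needs stating: the measure is gas-phase electronic energy, from the separate molecules, where nothing else is named. The source of geometries and energies is OrbMol v2, which is a neural network potential. The step faces a 3.5 kcal/mol barrier in electronic energy above the separated molecules. The barrier comes from a single initial conformer.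

Is that the figure to accept? Electronic energy is one kind of energy among several, and a sceptic asks what the free energy says. Treating low modes after Grimme means giving each vibration an entropy between that of a harmonic oscillator and that of a free rotor, the softer vibration lying closer to the rotor, while zero-point energy and enthalpy stay harmonic. In free energy (low modes after Grimme, 1 atm and 298 K), the barrier counted from the separate molecules stands 14.0 kcal/mol higher than in electronic energy. The step then faces a 17.5 kcal/mol barrier in free energy above the isolated molecules.

And the zero? Separated molecules are one choice; the two partners resting together in a minimum of their own are another. How far apart do those two zeros lie? Counting from the complex of both partners instead of the separate molecules adds 12.2 kcal/mol to the electronic barrier. Next comes a 15.7 kcal/mol barrier in electronic energy above the two partners' complex. For the free energy, the same pair gives a 16.3 kcal/mol barrier in free energy above the two partners' complex. The potential imitates ωB97M-V with def2-TZVPD.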